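What can be read off the drawings before any energy is asked for? In `[CH2-:6]/[N+:1](C)=[CH:5]\C#N` the positive nitrogen N1 carries a methyl group and stands between two carbons: C5, which bears a cyano group, and the methylene end C6, which carries the formal negative charge. In `[CH2:7]=[CH:4]OC` the double bond C4-C7 has a methoxy group on C4, and C7 is a plain methylene end. The product `CO[C@@H:4]1[CH2:7][CH2:6][N:1](C)[C@H:5]1C#N` is a five-membered ring. To reach it, C5-C4 forms and C6-C7 forms, and C4-C7 and N1-C5 each drop to a single bond. The calculation has an endo transition state for this step.

How high should the climb be? The forecaster reasoned that the cyano group would make the ylide somewhat electrophilic, while the methoxy group would raise the filled orbital of the alkene. It thought that ylides of this kind react readily and that their barriers should be small. It mistakenly placed the cyano and methoxy groups, which are trans in the drawn product, on the same side of the forming ring, and expected that to add some cost. For the reaction energy, the forecaster argued that one pi bond and the delocalised ylide would be traded for two sigma bonds. It expected the cyano group to stabilise the ylide and so to trim the release somewhat.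

Which number is meant by the barrier has to be fixed beforehand: unless something else is named, an energy here is an electronic energy at ωB97M-V/def2-TZVP on geometries from B3LYP-D3(BJ)/def2-SVP in the gas phase, and a barrier is counted from the separated molecules. The saddle point then stands at a barrier in electronic energy above the separated molecules at ωB97M-V/def2-TZVP//B3LYP-D3(BJ)/def2-SVP in the gas phase that comes to 4.3 kcal/mol. The blind forecast of 11.0 kcal/mol for the barrier in electronic energy above the separated molecules at ωB97M-V/def2-TZVP//B3LYP-D3(BJ)/def2-SVP in the gas phase came out 6.7 kcal/mol too high. On the energy of the ring closure as a whole, the blind forecast of -48.0 kcal/mol for the reaction energy in electronic energy between the separate, relaxed molecules of the two sides at ωB97M-V/def2-TZVP//B3LYP-D3(BJ)/def2-SVP in the gas phase came out 12.2 kcal/mol too high.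

What does the kind of energy do to this figure? With vibrations at their zero point, going from electronic energy to electronic energy with zero-point energy at B3LYP-D3(BJ)/def2-SVP in the gas phase raises the barrier, counted from the separated molecules, by 1.4 kcal/mol. The enthalpy of activation is the difference in heat content between the saddle point and the starting molecules, thermal terms included. For it, going from electronic energy to enthalpy at B3LYP-D3(BJ)/def2-SVP in the gas phase moves the barrier, counted from the separated molecules, by 0.8 kcal/mol, which counts as about the same. Next, going from electronic energy to free energy (harmonic, 1 atm) at B3LYP-D3(BJ)/def2-SVP in the gas phase raises the barrier, counted from the separated molecules, by 14.5 kcal/mol. With the other treatment of low modes and the other standard state, the calculation arrives at a barrier in free energy (low modes after Grimme, 1 M) above the separated molecules at ωB97M-V/def2-TZVP//B3LYP-D3(BJ)/def2-SVP in the gas phase that comes to 16.8 kcal/mol.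

What do other levels say on the same geometries? With the saddle point and the minima on both sides kept as optimised at B3LYP-D3(BJ)/def2-SVP, the barrier in electronic energy above the separated molecules in the gas phase comes to 0.4 kcal/mol at B3LYP-D3(BJ)/def2-SVP, -0.7 kcal/mol at PBE0-D3(BJ)/def2-SVP, 2.0 kcal/mol at PBE0-D3(BJ)/def2-TZVP, 2.5 kcal/mol at ωB97X-D/def2-SVP and 4.3 kcal/mol at ωB97M-V/def2-TZVP. And a medium around the molecules? For one, going from the gas phase to a conductor-like polarizable continuum model of toluene at B3LYP-D3(BJ)/def2-SVP, in electronic energy, raises the barrier, counted from the separated molecules, by 1.6 kcal/mol. For the other, going from the gas phase to a conductor-like polarizable continuum model of acetonitrile at B3LYP-D3(BJ)/def2-SVP, in electronic energy, raises the barrier, counted from the separated molecules, by 2.9 kcal/mol.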